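What happens to the bonds in this step, and how far does its barrier depend on the kind of calculation used?

Let us start from the reaction as drawn: `C[SiH:9](C)[CH2:2]/[CH:3]=[CH:7]/[N+](=O)[O-]>>C[SiH:9](C)[C@H:7]([N+](=O)[O-])[CH:3]=[CH2:2]`. As drawn, from left to right, this step is a 1,3-silyl shift of an allylsilane.

Now take the groups at the reacting atoms one by one. Si9 is a silicon atom bearing two methyl groups and one hydrogen, and its fourth bond goes to C2. C2 is a methylene carbon, bonded to Si9 and to C3. C3 bears one hydrogen and is joined by a double bond to C7. C7 bears one hydrogen and the nitro group, whose nitrogen carries a formal positive charge and one of whose oxygens carries a formal negative charge, leaving the molecule neutral overall. The double bond is drawn trans, with C2 and the nitro group on opposite sides of it. The silicon is bonded at one end of the three-carbon chain C2, C3 and C7, and the nitro group is bonded at the other end.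

Four bond changes connect the two sides. Si9-C7 forms. Si9-C2 breaks. C2-C3 rises to a double bond. C3-C7 drops to a single bond. The two methyl groups and the hydrogen stay on Si9, and the nitro group stays on C7.

In the product, C2 and C3 make up a vinyl group, and C7 now bears four different groups: hydrogen, nitro, the dimethylsilyl group and that vinyl group. The product is drawn with one defined configuration at this new stereocentre.

Counted from the reactant at its lowest located minimum: electronic energies, gas phase, geometries from B3LYP-D3(BJ)/def2-SVP throughout. Between B3LYP-D3(BJ)/def2-SVP and ωB97M-V/def2-TZVP this step's barrier moves by -0.1 kcal/mol: from 42.8 kcal/mol to 42.7 kcal/mol. In its class, 135 steps computed alike, the same change comes to -1.4 kcal/mol in the median and to between -2.7 kcal/mol and 0.0 kcal/mol in eight of ten: this step lies inside that span. Add the class's median to a barrier at B3LYP-D3(BJ)/def2-SVP: in eight of ten or more of these steps the sum lay within 1.4 kcal/mol of the barrier at ωB97M-V/def2-TZVP; on a next step of the class allow for as much. For this step too the sum came within the allowance: 41.4 kcal/mol, 1.3 kcal/mol from its barrier at ωB97M-V/def2-TZVP; without the median added the miss is 0.1 kcal/mol; this step is one of the 135 steps counted.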